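Which bonds have to be made and broken in `CN(C)C(=O)[C@H:9]([C:4]#[CH:2])[O:3][CH:8]=[CH2:1]>>CN(C)C(=O)[CH:9]=[C:4]=[CH:2][CH2:1][CH:8]=[O:3]`? One bond forms, C1-C2, between the methylene end of the vinyl group and the terminal alkyne carbon. One bond breaks, O3-C9, the link from the ether oxygen to the stereocentre that carries the dimethylamide group.

What becomes of the bonds that neither form nor break? On the vinyl side, C1-C8 drops to a single bond and C8-O3 rises to a double bond, so the vinyl ether turns into an aldehyde. On the alkyne side, C4-C2 drops to a double bond and C9-C4 rises to a double bond, so the triple bond turns into an allene.

What does the product look like as drawn? C4 stands in the middle of the allene, with a double bond to each neighbour and no hydrogen. C9 keeps the dimethylamide group. C2 now carries the methylene carbon C1, and C1 is bonded to the aldehyde carbon C8.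

Do any hydrogens move? None does: C1 stays a methylene, and C2, C8 and C9 each keep their one hydrogen. The product is an isomer of the reactant. The dimethylamide group stands on C9, and none of its own bonds is among those that change.

How many atoms take part? The chain in the reactant runs C1, C8, O3, C9, C4, C2, and the new bond joins its two ends. At the transition state these reacting atoms form a ring of six atoms, and the amide carbonyl group is s-cis to the forming C9-C4 double bond. All six bond changes belong to the same step.

How high is the saddle point of this step?

No structure was relaxed in a solvent: each number there rests on single points at the gas-phase geometries and is set against the gas phase; energies are electronic, at B3LYP-D3(BJ)/def2-SVP, the barrier counted from the minimum at the reactant end of the path; 0.5 kcal/mol or less counts as about the same. The calculation finds a barrier of 24.1 kcal/mol in the gas phase. The conductor-like model leaves the barrier unchanged to the tenth of a kcal/mol in acetonitrile and raises it by 0.1 kcal/mol in toluene: both count as about the same as in the gas phase. SMD lowers the barrier by 0.3 kcal/mol in acetonitrile and lowers it by 0.7 kcal/mol in toluene: the first counts as about the same as in the gas phase. Between the conductor-like model and SMD the barrier differs most for toluene: by 0.8 kcal/mol, SMD's being the lower.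

By charge is meant the IAO charge. The labelled atoms are the vinyl carbons C1 and C8, the ether oxygen O3, the stereocentre C9 and the alkyne carbons C4 and C2; at them C1-C2 forms, O3-C9 breaks, C8-O3 and C9-C4 rise to double bonds, C1-C8 drops to a single bond and C4-C2 drops to a double bond. At the transition state the labelled atoms bear about as much charge, signs aside, as at the reactant end of the path. In every 100 steps computed alike whose labelled atoms bear about as much charge, signs aside, at the transition state, acetonitrile in the conductor-like model lowers the barrier in 51, raises it in 16 and leaves it about the same in 33: this step belongs to the 33 with about the same barrier; in SMD acetonitrile leaves this step's barrier about the same.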